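Which bonds have to be made and broken in `CCC[C:4](=[CH2:3])[N-:2][N+:6]#[C:1]c1ccccc1>>CCC[C:4]1=[N:2][N:6]=[C:1](c2ccccc2)[CH2:3]1`, and what barrier goes with that step?

C1-C3 is the one bond that has to be made, and every pair of atoms joined in the reactant stays joined in the product. As drawn, from left to right, this step is a 1,5-electrocyclisation of an N-vinyl nitrile imine.

Now read the reactant along its chain of reacting atoms. C1 carries the phenyl ring and is joined to N6 by a triple bond as drawn. N6 bears the formal positive charge and is bonded to N2, which bears the formal negative charge. N2 is in turn bonded to C4, and this carbon holds two further groups: the propyl chain and a double bond to C3, the methylene end of the vinyl group. The chain therefore runs C1, N6, N2, C4, C3, five atoms in all, with C1 at one end and C3 at the other.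

Three of the drawn bonds change their order. N2-C4, a single bond in the reactant, rises to a double bond. C4-C3 drops to a single bond. C1-N6, a triple bond in the reactant, is a double bond in the product. Between N2 and N6 the drawing has a single bond on both sides.

What is new in the product is a five-membered ring, closed by C1-C3, with two carbon-nitrogen double bonds in it and a formal charge on neither nitrogen. The phenyl ring stays on C1, the propyl chain stays on C4, and C3 is a ring methylene with its two hydrogens.

Counted from the reactant at its lowest located minimum; in this class one molecule passes through the saddle point; all at B3LYP-D3(BJ)/def2-SVP in the gas phase, the geometries and harmonic frequencies too. Vibrations keep half a quantum each even at absolute zero: the zero-point energy; its change on the way to the saddle point goes into the barrier. The barrier goes from 17.0 kcal/mol in electronic energy to 16.4 kcal/mol with zero-point energy: by -0.6 kcal/mol. Over 99 counted reactions of the class: a median of -0.7 kcal/mol, -0.8 kcal/mol to -0.5 kcal/mol for four in five. What to try on a further reaction of the class: take off 0.7 kcal/mol, allow a margin of 0.2 kcal/mol; at least four cases in five stayed inside that. 17.0 kcal/mol less 0.7 kcal/mol leaves 16.3 kcal/mol; computed: 16.4 kcal/mol; the gap, 0.1 kcal/mol, lies inside the margin.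

How often such an estimate holds was counted on some computed cases of the class; for further cases it may hold less often.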